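Look at the reaction as drawn: `C[N:4](C)[C@@:1]1(CC2CCCC2)[N:6]=[N:8]1>>C[N:4](C)[C:1]CC1CCCC1.[N:6]#[N:8]`. What sits on the reacting atoms? Take C1 and read off its neighbours. C1 carries a dimethylamino group through N4, and N4 carries the two methyl groups. C1 also carries a methylene carbon, and that methylene carbon is bonded to a cyclopentane ring, which makes the other group on C1 a cyclopentylmethyl group. Is there a hydrogen on C1? There is none: its four bonds go to N4, to the methylene carbon, to N6 and to N8. And what do N6 and N8 carry? Each is bonded to C1 and to the other nitrogen, and to nothing else. C1, N6 and N8 close a three-membered ring, with a double bond between N6 and N8. You will find no formal charge anywhere in the drawing.

The step drawn here, read from left to right, is a loss of dinitrogen from a diazirine to a carbene.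

Now go through the step atom by atom. Which bonds break? On the left C1 is bonded to both ring nitrogens, and on the right it is bonded to neither of them. C1-N6 breaks and C1-N8 breaks, both in the same step. Does any new bond form between atoms that were apart? None does. What becomes of the two nitrogens? They leave as one molecule, dinitrogen, `[N:6]#[N:8]`, and the link between N6 and N8, drawn double in the ring, is drawn triple there. What stays behind? The carbene `C[N:4](C)[C:1]CC1CCCC1`, in which C1 has two neighbours, N4 and the methylene carbon. N4-C1 is drawn as a single bond on both sides. The methyl groups and the cyclopentane ring stand the same on both sides of the arrow. Keep your eye on the two bonds from C1 to the ring nitrogens as you walk along the path from the diazirine to the carbene and dinitrogen.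

At B3LYP-D3(BJ)/def2-SVP in the gas phase: electronic energies, counted from the minimum at the reactant end of the path; a bond's progress is the share made of its change in Wiberg bond order between the path's two ends. 17.2 kcal/mol is the barrier, -16.9 kcal/mol the reaction energy. At the saddle point C1-N6 measures 1.67 Å (bond order 0.74) and C1-N8 measures 1.97 Å (bond order 0.53). There the two breaking bonds have come 31% of their way on the mean; in its class, 58 steps computed alike, the median is 39% and eight of ten lie between 31% and 42%: this step lies at the lower edge of that span, within a point of its end. Halved at the median of their reaction energies, +3.0 kcal/mol, these steps show a median of 35% at the saddle points of the half with the lower reaction energies and of 41% in the other half: in this class the bonds have come less far at the saddle points of the steps with the lower reaction energies; this step is of the half with the lower reaction energies. Three classes, computed alike and ordered by their median reaction energies, each with that median and, behind it, the median of how far the bonds have come at its saddle points: 127 steps of the kind a 1,3-dipolar cycloaddition of an azomethine ylide to an alkyne: -67.6 kcal/mol, 21%; 138 steps of the kind a transfer of two hydrogens from formic acid to a carbonyl group, drawn as one step: -16.9 kcal/mol, 42%; this step's own class, 58 steps: +3.0 kcal/mol, 39%. Eight of ten or more of the steps of this step's class keep within 8 points of its median; allow for as much on a next step of the class; less far the lower that next step's reaction energy. At the more reliable ωB97M-V/def2-TZVP the median reaction energy for this step's class would be about -2 kcal/mol in place of +3.0 kcal/mol, so over half of the steps counted for it are downhill, not uphill.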